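`O=[N+]([O-])c1ccc([N:4]=[N+:6]=[N-:1])cc1.N#C[C:8](C#N)=[CH2:2]`

Study notes, one azide plus one alkene. The azide chain hangs on a benzene ring through N4, and the same ring carries a nitro group para to it. In the azide as drawn, N6 has the positive formal charge and N1 the negative one. On the alkene, C8 bears both cyano groups, and C2 is a bare methylene end, double-bonded to C8.

The reaction as drawn: `O=[N+]([O-])c1ccc([N:4]=[N+:6]=[N-:1])cc1.N#C[C:8](C#N)=[CH2:2]>>N#C[C:8]1(C#N)[N:4](c2ccc([N+](=O)[O-])cc2)[N:6]=[N:1][CH2:2]1`

The step drawn here, read from left to right, is a 1,3-dipolar cycloaddition of an azide to an alkene.

Two bonds form, N4-C8 and N1-C2. C8-C2 drops to a single bond, and so does N4-N6. The drawn product has a five-membered ring, with the benzene ring still on N4 and both cyano groups still on C8.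

The saddle point and the minima on both sides were optimised at B3LYP-D3(BJ)/def2-SVP. At the saddle point the reacting atoms form a ring of five atoms. Every other level here is a single point on those geometries. How high is the barrier at the geometry's own level? What do the other levels give, and how far does each stand from that first number? And the reaction energies?

Unless something else is named, barriers are counted from the separated molecules and given in electronic energy, in the gas phase, at B3LYP-D3(BJ)/def2-SVP.

The geometry's own level gives a 12.6 kcal/mol barrier above the separated molecules, in electronic energy at B3LYP-D3(BJ)/def2-SVP in the gas phase. The single point that keeps the basis set of that level gives a 21.0 kcal/mol barrier above the separated molecules, in electronic energy at B3LYP/def2-SVP//B3LYP-D3(BJ)/def2-SVP in the gas phase. Now the two levels with other basis sets. One of them comes to an 11.0 kcal/mol barrier above the separated molecules, in electronic energy at B3LYP-D3(BJ)/6-31G(d)//B3LYP-D3(BJ)/def2-SVP in the gas phase. The other comes to a 16.3 kcal/mol barrier above the separated molecules, in electronic energy at B3LYP-D3(BJ)/def2-TZVP//B3LYP-D3(BJ)/def2-SVP in the gas phase.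

Now the reaction energies, levels in the same order. The calculation gives a reaction energy that comes to -15.7 kcal/mol between the separate, relaxed molecules of the two sides, in electronic energy at B3LYP-D3(BJ)/def2-SVP in the gas phase. For the next level, I note a reaction energy that comes to -7.4 kcal/mol between the separate, relaxed molecules of the two sides, in electronic energy at B3LYP/def2-SVP//B3LYP-D3(BJ)/def2-SVP in the gas phase. The third entry is a reaction energy that comes to -17.0 kcal/mol between the separate, relaxed molecules of the two sides, in electronic energy at B3LYP-D3(BJ)/6-31G(d)//B3LYP-D3(BJ)/def2-SVP in the gas phase. The fourth entry is a reaction energy that comes to -9.4 kcal/mol between the separate, relaxed molecules of the two sides, in electronic energy at B3LYP-D3(BJ)/def2-TZVP//B3LYP-D3(BJ)/def2-SVP in the gas phase.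

Back to the barrier, for the shifts against the geometry's own level. Starting with the single point that keeps the basis set, from B3LYP-D3(BJ)/def2-SVP to B3LYP/def2-SVP//B3LYP-D3(BJ)/def2-SVP the barrier, counted from the separated molecules, rises by 8.4 kcal/mol; both barriers are in electronic energy in the gas phase. For the second single point, from B3LYP-D3(BJ)/def2-SVP to B3LYP-D3(BJ)/6-31G(d)//B3LYP-D3(BJ)/def2-SVP the barrier, counted from the separated molecules, falls by 1.6 kcal/mol; both barriers are in electronic energy in the gas phase. And for the third, from B3LYP-D3(BJ)/def2-SVP to B3LYP-D3(BJ)/def2-TZVP//B3LYP-D3(BJ)/def2-SVP the barrier, counted from the separated molecules, rises by 3.7 kcal/mol; both barriers are in electronic energy in the gas phase. Outside that comparison, ωB97M-V/def2-TZVP, which benchmarks usually find more accurate, gives this step a barrier of 19.5 kcal/mol and a reaction energy of -19.5 kcal/mol on the same geometries.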